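Let us put the starting material on the board: `CO/[C:6]([CH:5]=[CH2:9])=[CH:8]\CCC/[CH:3]=[CH:4]/C(F)(F)F`. A methoxy group sits on C6, and C6 stands between C5 and C8. C5 is double-bonded to the methylene carbon C9. Down the chain, a trifluoromethyl group sits on C4, whose double-bond neighbour is C3. Three methylene groups link C8 to C3.

The whole step as drawn is `CO/[C:6]([CH:5]=[CH2:9])=[CH:8]\CCC/[CH:3]=[CH:4]/C(F)(F)F>>CO[C:6]1=[CH:5][CH2:9][C@H:4](C(F)(F)F)[C@H:3]2CCC[C@H:8]12`. Two bonds form, C9-C4 and C8-C3. C5-C6 rises to a double bond, and C9-C5, C6-C8 and C4-C3 each drop to a single bond. The product has a six-membered ring fused to a five-membered ring. As drawn, from left to right, this step is an intramolecular Diels-Alder reaction.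

What would we look for from the structures alone? The forecaster reasoned that the methoxy group would make the four-carbon unit from C9 to C8 a good donor. It reasoned that the trifluoromethyl group would make the C3-C4 alkene a good acceptor. One would expect the barrier to sit below that of an unactivated parent cycloaddition. The forecaster argued that the short three-carbon tether would cost some energy in bringing C8 to C3 while C9 reaches C4. The forecaster also expected the trade of two pi bonds for two sigma bonds to release energy, and it expected the new fused rings and the lost conjugation to give some of that back.

Now we need an energy scale. What follows is electronic energy at ωB97M-V/def2-TZVP on geometries from B3LYP-D3(BJ)/def2-SVP in the gas phase wherever nothing else is named, with each barrier counted from the reactant at its lowest located minimum.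

How high is the climb? The calculation arrives at a barrier of 24.7 kcal/mol in electronic energy above the reactant at its lowest located minimum at ωB97M-V/def2-TZVP//B3LYP-D3(BJ)/def2-SVP in the gas phase. The blind forecast of 22.0 kcal/mol for the barrier in electronic energy above the reactant at its lowest located minimum at ωB97M-V/def2-TZVP//B3LYP-D3(BJ)/def2-SVP in the gas phase lies 2.7 kcal/mol under the calculated value.

From where do we count? The minimum at the reactant end of the path is a starting point of its own, and from there we read a barrier of 21.9 kcal/mol in electronic energy above the minimum at the reactant end of the path at ωB97M-V/def2-TZVP//B3LYP-D3(BJ)/def2-SVP in the gas phase.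

What does the choice of method do to the number? Keeping the structures of the saddle point and of the minima on both sides as B3LYP-D3(BJ)/def2-SVP gave them, the barrier in electronic energy above the reactant at its lowest located minimum in the gas phase is 18.8 kcal/mol at B3LYP-D3(BJ)/def2-SVP, 25.5 kcal/mol at B3LYP/6-31G(d), 19.0 kcal/mol at B3LYP-D3(BJ)/6-31G(d), 23.5 kcal/mol at M06-2X/6-311+G(d,p) and 24.7 kcal/mol at ωB97M-V/def2-TZVP. Taking the shifts one at a time, going from B3LYP-D3(BJ)/def2-SVP to B3LYP/6-31G(d)//B3LYP-D3(BJ)/def2-SVP, in electronic energy in the gas phase, raises the barrier, counted from the reactant at its lowest located minimum, by 6.7 kcal/mol. Then, going from B3LYP-D3(BJ)/def2-SVP to B3LYP-D3(BJ)/6-31G(d)//B3LYP-D3(BJ)/def2-SVP, in electronic energy in the gas phase, moves the barrier, counted from the reactant at its lowest located minimum, by 0.2 kcal/mol, which counts as about the same. And going from B3LYP-D3(BJ)/def2-SVP to M06-2X/6-311+G(d,p)//B3LYP-D3(BJ)/def2-SVP, in electronic energy in the gas phase, raises the barrier, counted from the reactant at its lowest located minimum, by 4.7 kcal/mol.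

Last we bring in a surrounding medium. Going from the gas phase to a conductor-like polarizable continuum model of toluene at B3LYP-D3(BJ)/def2-SVP, in electronic energy, moves the barrier, counted from the reactant at its lowest located minimum, by 0.1 kcal/mol, which counts as about the same, and going from the gas phase to the SMD (solvation model based on density) continuum model of toluene at B3LYP-D3(BJ)/def2-SVP, in electronic energy, moves the barrier, counted from the reactant at its lowest located minimum, by 0.0 kcal/mol, which counts as about the same. Going from the gas phase to a conductor-like polarizable continuum model of acetonitrile at B3LYP-D3(BJ)/def2-SVP, in electronic energy, moves the barrier, counted from the reactant at its lowest located minimum, by 0.1 kcal/mol, which counts as about the same, and going from the gas phase to the SMD (solvation model based on density) continuum model of acetonitrile at B3LYP-D3(BJ)/def2-SVP, in electronic energy, moves the barrier, counted from the reactant at its lowest located minimum, by 0.3 kcal/mol, which counts as about the same.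

Where does the step lead? We read a reaction energy of -44.7 kcal/mol in electronic energy between the minima at the two ends of the path at ωB97M-V/def2-TZVP//B3LYP-D3(BJ)/def2-SVP in the gas phase. We note a reaction energy of -40.5 kcal/mol in electronic energy between the minima at the two ends of the path at B3LYP-D3(BJ)/def2-SVP in the gas phase. We also have a reaction energy of -42.0 kcal/mol in electronic energy between the separate, relaxed molecules of the two sides at ωB97M-V/def2-TZVP//B3LYP-D3(BJ)/def2-SVP in the gas phase. The blind forecast of -37.0 kcal/mol for the reaction energy in electronic energy between the separate, relaxed molecules of the two sides at ωB97M-V/def2-TZVP//B3LYP-D3(BJ)/def2-SVP in the gas phase lies 5.0 kcal/mol over the calculated value.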